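Student: If I quote a barrier for this rearrangement, how much does the number depend on the level I name with it?

Tutor: Let us begin with the structures. The reactant is `N/[N:6]=[C:1](\N)[C@@H:2](O)[CH:5]=O`. C1 is the central carbon: it carries an amino group, it is doubly bonded to N6, and it is singly bonded to C2. N6 in turn holds a further amino group. C2 bears a hydroxyl group and the formyl carbon C5. The product is `N[N:6]([CH:5]=O)/[C:1](N)=[CH:2]/O`, and there the formyl group sits on N6.

Reading one drawing against the other gives the changes. C5-N6 forms. C2-C5 breaks. C2-C1 rises to a double bond, and C1-N6 drops to a single bond. The formyl group thus travels from C2 across C1 to N6, and at the saddle point the reacting atoms C1, C2, C5 and N6 make a ring of four atoms.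

The saddle point and the minima on both sides of it were optimised at B3LYP-D3(BJ)/def2-SVP. The other three levels are single points on those same geometries. That leaves open questions. How high is the climb for this formyl shift? How does the value move when the level is changed while the geometries stay as they are?

A convention is needed at this point: barriers are counted from the minimum at the reactant end of the path; unless something else is named they are given in electronic energy, in the gas phase, at B3LYP-D3(BJ)/def2-SVP.

Now the shifts, taking the levels one name after another. The same functional and basis set without the correction term come next to the geometry's own level: in electronic energy in the gas phase, the change from B3LYP-D3(BJ)/def2-SVP to B3LYP/def2-SVP//B3LYP-D3(BJ)/def2-SVP moves the barrier, counted from the minimum at the reactant end of the path, by 0.6 kcal/mol, which counts as about the same. Then comes the second level, and here in electronic energy in the gas phase, the change from B3LYP-D3(BJ)/def2-SVP to M06-2X/def2-TZVP//B3LYP-D3(BJ)/def2-SVP raises the barrier, counted from the minimum at the reactant end of the path, by 1.3 kcal/mol. For the third level the calculation gives the following: in electronic energy in the gas phase, the change from B3LYP-D3(BJ)/def2-SVP to ωB97M-V/def2-TZVP//B3LYP-D3(BJ)/def2-SVP raises the barrier, counted from the minimum at the reactant end of the path, by 1.7 kcal/mol.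

With the shifts in hand, we can turn to the barriers themselves in the same order, and according to the calculation the barrier in electronic energy above the minimum at the reactant end of the path in the gas phase, always with the saddle point and the minima on both sides as optimised at B3LYP-D3(BJ)/def2-SVP, comes to 43.6 kcal/mol at B3LYP-D3(BJ)/def2-SVP, 44.2 kcal/mol at B3LYP/def2-SVP, 44.9 kcal/mol at M06-2X/def2-TZVP and 45.3 kcal/mol at ωB97M-V/def2-TZVP.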